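The forecaster could see the drawn structures and which bonds change. It could see no number of the calculation, no energy and no length. I sit where it sat. Here is the step, with labels on the reacting atoms: `CCS[C@](C)([N@H+:10]([C@H]1C(=O)C(=O)[C@@H]1c1cccnc1)C(C)(C)CC)[O-:1].c1c[c:2]([nH:8]cc1)=[O:9]>>CC(CC)(C)[N:10]([C@H]1C(C([C@@H]1c1cnccc1)=O)=O)[C@@](SCC)([OH:1])C.[n:8]1[c:2](cccc1)[OH:9]`

In kind, the step is a proton relay through 2-pyridone that turns a zwitterionic tetrahedral adduct into the neutral one.

I read the left side. The substrate has a positive charge on N10, and N10 carries H10. It has a negative charge on O1. N10 and O1 sit on one carbon. That carbon also bears a methyl group and a sulfur with its ethyl group. The four-membered ring with its two ketone groups stands the same on both sides. The pyridone is a six-membered ring. Its N8 carries H8, and its C2 carries O9. Now the right side. O1 carries the former H8, O9 carries the former H10, and N10 has lost its charge. Two bonds form, O1-H8 and H10-O9. Two bonds break, N10-H10 and N8-H8. So the pyridone gives up one hydrogen and takes on another.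

What did the forecaster make of this? The forecaster reasoned that separated charges on nearby atoms were very unfavourable in the gas phase. It concluded that neutralising them should release a great deal of energy. From this the forecaster judged that the climb should be a low one. The forecaster expected H8 to move first. It reasoned that the alkoxide oxygen would pull hard on H8. The forecaster pictured O1-H8 in the transition structure as nearly formed and only slightly stretched. The forecaster thought O9 would then pull H10 off N10. It expected H10 to be the proton in flight at the saddle point, with N10-H10 clearly stretched.

Now I turn to the calculation. A neural network potential named OrbMol v2 provided both geometries and energies. Gas-phase electronic energy is meant, measured from the reactant-side minimum; at the reactant end the molecules form a single complex.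

How high is the climb? The calculation puts it at a 5.2 kcal/mol barrier. The blind forecast of 2.5 kcal/mol for the barrier was 2.7 kcal/mol too low. The step as a whole comes out with a -3.7 kcal/mol reaction energy between the two end minima, with the products together as one complex. Just one starting arrangement and conformer of the partners was followed.

I go to the geometry, one hydrogen at a time. I take H8 at its new partner. The product has O1-H8 measuring 0.99 Å at the path's product end. The saddle point has O1-H8 measuring 1.17 Å at the transition state. The guess of 1.10 Å for O1-H8 was 0.07 Å too short. Now H8 at its old partner. The reactant has N8-H8 of length 1.04 Å in the path's first minimum. The saddle point has N8-H8 measuring 1.34 Å at the transition state.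

Next is H10 at its new partner. The product has H10-O9 measuring 0.99 Å at the product end. The saddle point has H10-O9 at 1.54 Å at the transition state.

I want bond orders beside these distances. GFN2-xTB yielded the bond orders, of Wiberg's kind. Around H8 I note a bond order of 0.49 for O1-H8 in the transition state and a bond order of 0.37 for N8-H8. Around H10 I note a bond order of 0.16 for H10-O9 and a bond order of 0.71 for N10-H10. The carbon-oxygen link of the pyridone shows a bond order of 1.39 for O9-C2.

One distance remains. The reactant has N10-H10 measuring 1.04 Å in the path's first minimum. The saddle point has N10-H10 of length 1.09 Å in the transition state. The forecast of 1.20 Å for N10-H10 turned out 0.11 Å too long. The potential was trained to match ωB97M-V/def2-TZVPD. The energy of the saddle point was lowered by three tenths of a kcal/mol, a shift fitted to DFT on like steps. Electronic energies include no zero-point energy, while a hydrogen moves in this step.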